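Look at the groups you can read off this drawing, `N[C:5]1=[C:2](N)[CH:1](O)[C:4]1=O>>N[C:5](=[C:4]=O)/[C:2](N)=[CH:1]/O`: on the left, two amino groups sit on the ring double bond, and a hydroxyl group sits on the ring carbon next to the carbonyl.

A carbon-carbon bond breaks, two carbon-carbon single bonds become double bonds and a carbon-carbon double bond becomes a single bond: this step and the other members of its class, steps that start from one molecule, taken from a public data set and computed anew, share this pattern of bonds. The class takes in which changing bonds share an atom and leaves out all else in a structure; in size the members go up to 10 non-hydrogen atoms.

What is the molecule on the left? It is a cyclobutenone, a four-membered carbon ring of C1, C2, C5 and C4. C4 is the carbonyl carbon, joined to C1 and C5. C2 and C5 share the ring double bond, and each bears an amino group. C1 is the ring carbon with a hydrogen, and it bears the hydroxyl group as well. Which bond breaks? C1-C4, the single bond between the hydroxyl-bearing carbon and the carbonyl carbon, breaks, and the ring opens. What of the other three ring bonds? C1-C2 rises to a double bond, C2-C5 drops to a single bond, and C4-C5 rises to a double bond. And the molecule on the right? It is an open chain with two new double bonds: a ketene at C4 and C5, with an amino group on C5, joined through C2 to an enol, in which C1 bears the hydroxyl group and a hydrogen on the new double bond to C2.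

One level throughout, B3LYP-D3(BJ)/def2-SVP, geometries and harmonic frequencies included; 298.15 K, an ideal gas at 1 atm; in this class one molecule passes through the saddle point; each barrier is taken from the minimum at the reactant end of the path. To reach a free energy of activation the electronic barrier is corrected for zero-point energy, for thermal enthalpy and, through minus the temperature times its change, for entropy. This step has an electronic barrier of 23.1 kcal/mol; in free energy it stands at 22.1 kcal/mol: a correction of -1.0 kcal/mol. 35 steps of the class are counted: their median correction is -1.6 kcal/mol, and four of five run from -2.6 kcal/mol to -1.0 kcal/mol; this step's correction lies at the upper end of that range. A margin of 1.0 kcal/mol around the electronic barrier less 1.6 kcal/mol took in at least four in five of these steps: keep it for a further step. 23.1 kcal/mol less 1.6 kcal/mol leaves 21.5 kcal/mol; computed: 22.1 kcal/mol; the gap, 0.6 kcal/mol, lies inside the margin.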